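Trimethylsilyl member: `CO[C:8]([O:1][CH2:3][C:5]([Si](C)(C)C)=[CH2:4])=[S:6]>>CO[C:8](=[O:1])[S:6][CH2:4][C:5]([Si](C)(C)C)=[CH2:3]`

Phenyl member: `CO[C:8]([O:1][CH2:3][C:5](c1ccccc1)=[CH2:4])=[S:6]>>CO[C:8](=[O:1])[S:6][CH2:4][C:5](c1ccccc1)=[CH2:3]`

The two reactions drawn here belong to one class: read from left to right, each is a [3,3] rearrangement of an O-allylic thiono compound to the S-allylic thiolo compound, drawn as one step.

Same in both reactions: the whole reacting frame. Each reactant has a central carbon, C8, carrying a methoxy group, a double bond to S6 and a single bond to O1. From O1 the chain runs to the methylene C3, then on to C5, which has a double bond to the terminal methylene C4. In both reactions S6-C4 forms and O1-C3 breaks. C8-O1 rises to a double bond and S6-C8 drops to a single bond. On the allyl side, C3-C5 rises to a double bond and C5-C4 drops to a single bond. The reacting atoms form a ring of six: O1, C3, C5, C4, S6, C8.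

The one group that differs sits on C5: a trimethylsilyl group, bonded through silicon, in the trimethylsilyl member, and a phenyl ring in the phenyl member. C5 is itself a reacting atom. No bond forms or breaks at C5, and it stands next to C3 and C4, where those bonds do. Each product has C8 with the methoxy group, a double bond to O1 and a single bond to S6. S6 is joined to the methylene C4, C4 to C5, and C5 has a double bond to the terminal methylene C3.

The energies in both media rest on the geometries optimised in the gas phase; two barriers that lie 1.0 kcal/mol or less apart count as too close to call; the kind of energy and the level stay the same throughout: electronic energy, at B3LYP-D3(BJ)/def2-SVP; the two barriers have one kind of zero: the reactant at its lowest located minimum.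

In the gas phase one finds a barrier of 25.1 kcal/mol for the trimethylsilyl member and of 23.7 kcal/mol for the phenyl member: the two lie 1.4 kcal/mol apart, and the phenyl member has the lower barrier.

In a conductor-like polarizable continuum model of toluene, the trimethylsilyl member has a barrier of 24.0 kcal/mol and the phenyl member one of 23.4 kcal/mol, a gap of 0.6 kcal/mol: too close to call.

The change from the gas phase to the conductor-like model of toluene moves the trimethylsilyl member's barrier by -1.1 kcal/mol and the phenyl member's by -0.3 kcal/mol: the gap (the phenyl member's barrier less the trimethylsilyl member's) goes from -1.4 kcal/mol to -0.6 kcal/mol and so moves by 0.8 kcal/mol.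

With 143 pairs of 121 reactions of this class counted, the sizes of the moves have these medians: 0.9 kcal/mol for a barrier, 0.3 kcal/mol for a gap; for eight of ten gaps the move is 0.7 kcal/mol or less; among the 79 pairs with a called gap in the gas phase the order is the same in the conductor-like model of toluene for 72, the other way round for none and too close to call for 7; the count holds this pair too.

Should a further pair of this class come up, carry the gap over from the gas phase to the conductor-like model of toluene unchanged and allow 0.7 kcal/mol, which covers eight cases of ten; the barriers themselves move at least twice as far: 0.9 kcal/mol in the median against 0.3 kcal/mol; how true the continuum model is lies outside these numbers.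

Worked on this pair: a move of 0.8 kcal/mol, beyond the 0.7 kcal/mol that eight of ten keep; the pair's order, called in the gas phase, comes too close to call in the conductor-like model of toluene.

How often such an estimate holds was counted on some computed cases of the class; for further cases it may hold less often.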